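What can be read off the drawing alone? The reactant `COC(=O)O[C:5]([CH2:7][CH2:2][CH:4]=[CH2:8])=[CH2:6]` is a chain of six reacting carbons, C6, C5, C7, C2, C4 and C8, with a double bond at each end of it. C5 carries the one substituent, an oxygen that belongs to a methyl carbonate group; C6 and C8 are terminal methylene carbons, C7 and C2 are the two saturated carbons in the middle, and C4 bears a single hydrogen. The product `COC(=O)O[C:5](=[CH2:7])[CH2:6][CH2:8][CH:4]=[CH2:2]` is the same molecule with its labels exchanged. To get there, C8-C6 forms and C2-C7 breaks. In the same step C4-C2 rises to a double bond, C7-C5 rises to a double bond, C8-C4 drops to a single bond and C5-C6 drops to a single bond. The reacting atoms make a ring of six at the transition state, in the chair shape.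

What would somebody say who had only these structures? The forecaster reasoned that a reaction whose two ends are the same molecule should have nothing that pushes the saddle point toward either end. It should therefore lie midway. On the same ground of symmetry the forecaster expected the forming bond and the breaking bond to change together. The forecaster pictured one event with one barrier and expected no intermediate. For the height, the forecaster reasoned that the oxygen on C5 should feed electron density into the ring of reacting atoms and should reduce the barrier relative to the bare hydrocarbon. The forecaster thought that the acyl group on that oxygen would take away part of this help.

Before any figure is trusted, two conventions have to be known. For the energies, barriers are counted from the minimum at the reactant end of the path; unless something else is named they are given in electronic energy, in the gas phase, at B3LYP-D3(BJ)/def2-SVP. For the bonds, the bond orders are of Wiberg's kind, in the IAO basis.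

Where do the atoms stand at the reactant end of the stretch? The pair to watch is the open gap between the two methylene ends and the intact central bond: 2% into the stretch of the path in which the bonds change, the electronic energy at B3LYP-D3(BJ)/def2-SVP in the gas phase stands at 11.3 kcal/mol above the minimum at the reactant end of the path; C8-C6 is 2.58 Å long (bond order 0.06), C2-C7 is 1.59 Å long (0.94).

How high is the top? The path passes over a 32.6 kcal/mol barrier in electronic energy above the minimum at the reactant end of the path at B3LYP-D3(BJ)/def2-SVP in the gas phase. With the energy taken again on the same geometry, the calculation gives a 37.7 kcal/mol barrier in electronic energy above the minimum at the reactant end of the path at ωB97M-V/def2-TZVP//B3LYP-D3(BJ)/def2-SVP in the gas phase. On the height, the blind forecast of 31.0 kcal/mol for the barrier in electronic energy above the minimum at the reactant end of the path at B3LYP-D3(BJ)/def2-SVP in the gas phase came out 1.6 kcal/mol too low, which counts as a hit.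

Where along the stretch is that top to be found? The transition state lies at 50% of the stretch of the path in which the bonds change. The blind forecast that the transition state would be central holds: judged by how far the bond changes have come, the transition state is central.

What is there to see at the product end? The same two distances are the ones to look at again: 98% into the stretch of the path in which the bonds change, the electronic energy at B3LYP-D3(BJ)/def2-SVP in the gas phase stands at 11.7 kcal/mol above the minimum at the reactant end of the path; C8-C6 is 1.58 Å long (bond order 0.94), C2-C7 is 2.58 Å long (0.06).

Does anything interrupt the way between these ends? As to the form of the path, the blind forecast that the path would run in one stage holds: the path has a single stage.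

That leaves the question of sequence for the two bonds, and here the sceptic has to take what is on offer: the forecast that the two bonds would change together along the path is left without a verdict here.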